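A forecaster working blind could see the structures, the bonds that change, the level and the medium, and it could see no number of the calculation. The reaction as drawn is `[N-:7]=[N+:4]=[O:3].N#Cc1cccc([C:8]#[CH:9])c1>>N#Cc1cccc(-[c:8]2[o:3][n:4][n:7][cH:9]2)c1`. As drawn, from left to right, this step is a 1,3-dipolar cycloaddition of nitrous oxide to an alkyne. Here partner A is `[N-:7]=[N+:4]=[O:3]`, which bears O3, N4 and N7, and partner B is `[CH:9]#[C:8]c1cccc(C#N)c1`, which bears C8 and C9. In the drawing, two bonds form, O3-C8 and N7-C9, and they close a ring of five atoms that runs through O3, N4, N7, C9 and C8. The aryl ring with its cyano group stays on C8, and C9 keeps its hydrogen.

The forecaster reasoned that the linear dipole must bend strongly before it can reach the alkyne. It expected this bending to cost a great deal of distortion energy. The alkyne was expected to be a modest partner for this dipole. The forecaster thought that the cyanophenyl substituent would give no help. The forecaster concluded that distortion and the entropy lost on combining two molecules would both weigh on the free-energy barrier. The forecaster expected the orbital coefficient to be largest at the terminal carbon C9. It reasoned that the aryl ring on C8 could delocalize developing charge. It inferred that N7-C9 would be the shorter forming bond at the transition state and that O3-C8 would be the longer one. The forecaster reasoned that dipole bending would outweigh bond formation in the barrier. It concluded that the heavy-atom distances would stay fairly long. The forecaster expected a transition state in the central region of the path.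

Unless the sentence names something else, read every energy as free energy (low modes after Grimme, 1 atm) at ωB97M-V/def2-TZVP on geometries from B3LYP-D3(BJ)/def2-SVP in the gas phase and every barrier as measured from the separated molecules. The optimised structure of the saddle point has a single imaginary frequency of 501i cm-1, and the path runs in one stage. The reacting atoms there form a ring of five atoms. For the nitrogen-carbon contact the calculation has N7-C9 at 1.99 Å at the transition state. The forecast of 2.15 Å for N7-C9 is 0.16 Å longer than the calculated value. The oxygen side of the ring shows O3-C8 at 2.20 Å. The forecast of 2.35 Å for O3-C8 is 0.15 Å longer than the calculated value and counts as a hit. In the finished ring the computed structure has N7-C9 at 1.37 Å at the product end of the path and O3-C8 at 1.33 Å.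

The cost of reaching the saddle-point geometry divides between the two partners: the electronic distortion energy of partner B at B3LYP-D3(BJ)/def2-SVP in the gas phase, 9.6 kcal/mol, is smaller than that of partner A, 29.4 kcal/mol. In the energy balance of that geometry, the 29.4 kcal/mol of electronic energy to distort partner A, the 9.6 kcal/mol of electronic energy to distort partner B and the electronic interaction energy of -15.6 kcal/mol between them add up to the barrier of 23.4 kcal/mol in electronic energy above the separated molecules at B3LYP-D3(BJ)/def2-SVP in the gas phase. The climb comes out as a barrier of 40.6 kcal/mol above the separated molecules, in free energy (low modes after Grimme, 1 atm) at ωB97M-V/def2-TZVP//B3LYP-D3(BJ)/def2-SVP in the gas phase. The blind forecast of 36.0 kcal/mol for the barrier in free energy (low modes after Grimme, 1 atm) above the separated molecules at ωB97M-V/def2-TZVP//B3LYP-D3(BJ)/def2-SVP in the gas phase lies 4.6 kcal/mol under the calculated value. The step as a whole carries a -30.2 kcal/mol reaction energy between the separate, relaxed molecules of the two sides, in free energy (low modes after Grimme, 1 atm) at ωB97M-V/def2-TZVP//B3LYP-D3(BJ)/def2-SVP in the gas phase.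

Bond orders are Wiberg bond orders in the IAO basis and charges are IAO charges, at B3LYP-D3(BJ)/def2-SVP. The two new contacts show N7-C9 with a bond order of 0.40 at the transition state and O3-C8 with a bond order of 0.25. Within the partners the calculation has O3-N4 with a bond order of 1.44, N4-N7 with a bond order of 2.11 and C8-C9 with a bond order of 2.43. N7-C9 has made 32% of its change in bond order, and O3-C8 has made 21% of its change in bond order. Along the path N7-C9 changes before O3-C8. The motion across the saddle point has its own division: N7-C9 makes up 67% of the stretching of the two forming bonds in the imaginary mode, and O3-C8 makes up 33% of the stretching of the two forming bonds in the imaginary mode. The two new contacts come with a synchronicity of 0.81 at the transition state. The two forming bonds have made 27% of their change in bond order on average at the transition state. On the place of the saddle point along the path, the blind forecast that the transition state would be central does not hold: the transition state is early.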